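You ask: how high is the barrier of this step, and which of the several numbers quoted for its saddle point is the barrier?

Let us look at the structures before any energy: `c1(c2O[C@H](C(F)(F)F)C([C:4]([O-:7])=O)=Cc2cc(Br)c1)C.C[CH2:9][Br:2]>>[O:7]([C:4](C1[C@@H](C(F)(F)F)Oc2c(C)cc(Br)cc2C=1)=O)[CH2:9]C.[Br-:2]`. In the substrate, O7 carries the negative charge of a carboxylate. Its carbon, C4, sits on a ring carbon that has a carbon-carbon double bond. The ring neighbour on the other side bears a trifluoromethyl group and the ring oxygen. The benzene ring carries a methyl group and a second bromine, neither of them bonded to a reacting atom. The bromoethane offers C9, a methylene carbon that bears a methyl group and Br2. Across the arrow, O7-C9 forms and C9-Br2 breaks, and the right side shows an ester group at C4 beside a bromide ion.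

In kind, the step is a halide displacement at carbon by a carboxylate.

How high is the saddle point, in which kind of energy, and counted from what?

Now for the energies: counting starts at the separate molecules, in gas-phase electronic energy, except where stated. The geometries and energies were taken from the neural network potential OrbMol v2. For this saddle point the calculation finds a 4.4 kcal/mol barrier above the separated molecules, in electronic energy. The barrier is that of one initial conformer.

The next kind of energy on hand is free energy. In the treatment of low modes after Grimme, each vibration's entropy lies between that of a harmonic oscillator and that of a free rotor, the softer the vibration the closer to the rotor, while zero-point energy and enthalpy stay harmonic. With that treatment, the same saddle point stands at a 17.3 kcal/mol barrier above the separated molecules, in free energy (Grimme's treatment of low modes, at 298 K and 1 atm). Free energy instead of electronic energy lifts the barrier counted from the isolated molecules by 12.9 kcal/mol.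

What does the number become when the substrate and the bromoethane are taken as sitting together before they react? Here the same saddle point stands at a 16.6 kcal/mol barrier above the complex of the two partners, in electronic energy. The electronic barrier is 12.2 kcal/mol higher from the two partners' complex than from the separate molecules. The free-energy counterpart is a 17.4 kcal/mol barrier above the complex of both partners, in free energy. The potential approximates ωB97M-V in def2-TZVPD.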